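Which bonds must be made and broken in `C/[C:4](=[N:6]\C1CC1)[N-:7][N+:1]#[C:2]c1ccc([N+](=O)[O-])cc1>>C[c:4]1[n:6](C2CC2)[c:2](-c2ccc([N+](=O)[O-])cc2)[n:1][n:7]1`, and what margin belongs on the barrier of this step?

The step drawn here, read from left to right, is a ring closure of an N-imidoyl nitrile imine to a 4H-1,2,4-triazole.

C2-N6 is the one bond to be made, and the drawing shows no bond that breaks. In the reactant, five atoms form an open chain in the order C2, N1, N7, C4, N6. C2 stands at one end of this chain, carries a para-nitrophenyl group and is bonded to N1 by a triple bond. N1 bears a formal positive charge. Its neighbour N7 bears a formal negative charge, has no substituent and is bonded to C4 by a single bond. C4 carries a methyl group and is bonded to N6 by a double bond. N6 stands at the other end of the chain and carries a cyclopropyl group. C2 and N6 are the two ends, so the new bond C2-N6 closes a ring. In the drawn bond orders, C2-N1 drops to a double bond, C4-N6 drops to a single bond and N7-C4 rises to a double bond. The product is a neutral five-membered ring of two carbon atoms flanking each side of the nitrogen pair: N6 now bears C2, C4 and the cyclopropyl group, C2 bears N1, N6 and the para-nitrophenyl group, and N1 and N7 carry neither a substituent nor a formal charge.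

Both barriers count from the reactant at its lowest located minimum, at B3LYP-D3(BJ)/def2-SVP, with geometries and harmonic frequencies of that level, as an ideal gas at 298.15 K and 1 atm; in this class one molecule passes through the saddle point.

The Gibbs free energy of activation is the electronic barrier plus the changes in zero-point energy and thermal enthalpy, plus the entropy term, which is minus the temperature times the change in entropy.

In electronic energy the barrier is 4.9 kcal/mol, in free energy 6.2 kcal/mol: this step's correction comes to +1.3 kcal/mol.

The class is counted over 65 steps: their median correction is +0.6 kcal/mol, and four in five of them fall between 0.0 kcal/mol and +1.2 kcal/mol; the step told here lies over that range.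

Adding 0.6 kcal/mol to the electronic barrier of each of these steps gave the one in free energy to within 0.6 kcal/mol in at least four cases in five: the margin to keep.

This step's own sum, 5.5 kcal/mol, misses the computed 6.2 kcal/mol by 0.7 kcal/mol: outside the margin.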